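`C=[C:4]1[O:1][C:6](=O)[C@:8]1(C)c1ccccn1>>C=[C:4]=[O:1].C[C:8](c1ccccn1)=[C:6]=O`

`C=[C:4]1[O:1][C:6](=O)[C@:8]1(C)c1cccnc1>>C=[C:4]=[O:1].C[C:8](c1cccnc1)=[C:6]=O`

The two reactions shown share their class: either one, taken from left to right as drawn, is a [2+2] cycloreversion of a 4-alkylidene beta-lactone to two ketenes.

The single change between the two structures is the ring carbon through which the pyridine ring is attached: in the 2-pyridyl member that carbon is bonded directly to the ring nitrogen, and in the 3-pyridyl member one ring carbon stands between it and the nitrogen. The left-hand side of each reaction is one molecule, a four-membered lactone ring with an exocyclic methylene group. Its ring atoms run O1, C4, C8, C6 and back to O1, with C4 carrying the methylene group, C6 the carbonyl oxygen, and C8 a methyl group and the pyridyl group. The right-hand side of each reaction is two separate ketenes: one built on C4 and O1 with the methylene carbon at its end, the other built on C8 and C6. Two bonds break, C8-C4 and C6-O1. C8-C6 rises to a double bond, and O1-C4 rises to a double bond. The pyridyl group sits on C8, an atom whose bonds change, on the left-hand side; on the right-hand side it sits on C8 as well, at one end of the new double bond C8-C6.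

One definition serves both members: right-hand side less left-hand side, taken between the separate, relaxed molecules of the two sides; neither the level nor the medium changes: each number is a reaction energy at B3LYP-D3(BJ)/def2-SVP in the gas phase; the four numbers rest on the structures optimised at B3LYP-D3(BJ)/def2-SVP, on which the harmonic frequencies are computed at the same level; lower means more negative or less positive, and a lower member is named only where the two differ by more than 1.0 kcal/mol; each free energy is that of ideal gases at 1 atm and 298.15 K; where one molecule becomes two, vibration is traded for the free motion of a further molecule, and the entropy so gained puts the reaction energy in free energy below the electronic one.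

In electronic energy the 2-pyridyl member shows a reaction energy of 24.7 kcal/mol, the 3-pyridyl member one of 25.9 kcal/mol: the 2-pyridyl member is lower in reaction energy by 1.2 kcal/mol.

The reaction energies in free energy are 7.8 kcal/mol (the 2-pyridyl member) and 8.9 kcal/mol (the 3-pyridyl member): a difference of 1.1 kcal/mol, and the 2-pyridyl member lies lower.

The difference, the 3-pyridyl member's reaction energy less the 2-pyridyl member's, is itself a reaction energy: that of a formal exchange, the 3-pyridyl member's reaction run forwards and the 2-pyridyl member's run backwards.

On going from electronic energy to free energy the reaction energy of the 2-pyridyl member shifts by -16.9 kcal/mol, the one of the 3-pyridyl member by -17.0 kcal/mol; the difference between the two changes by 0.1 kcal/mol, from +1.2 kcal/mol to +1.1 kcal/mol.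

From 40 reactions of this class 39 pairs were formed and counted: 0.3 kcal/mol is the median size of a difference's change, 17.1 kcal/mol that of a reaction energy's shift; in eight pairs out of ten the change is 0.8 kcal/mol or less; for the 33 pairs that can be ranked in electronic energy, the ranking in free energy is the same in 31, reversed in none and too close to call in 2; this pair was itself counted.

For a pair of the class that was not counted, take the difference in free energy to be its value in electronic energy: within 0.8 kcal/mol of that value eight times out of ten; of the 33 ranked pairs the ranking survives in 31; single reaction energies are shifted at least twice as much, 17.1 kcal/mol against 0.3 kcal/mol in the median; the 0.8 kcal/mol reflects how the differences scatter, not how accurate the harmonic treatment is.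

Held against that rule, this pair's difference changes by 0.1 kcal/mol, within the rule's 0.8 kcal/mol; in electronic energy as in free energy, the lower reaction energy belongs to the 2-pyridyl member.

How often such an estimate holds was counted on some computed cases of the class; for further cases it may hold less often.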